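The bonds to make and to break come straight off the drawing, `C=C[C:4]#[N+:1][O-:5].C[C:7](C)=[N:2]CC#N>>C=C[C:4]1=[N:1][O:5][C:7](C)(C)[N:2]1CC#N`: C4-N2 and O5-C7 are the ones to make. The step drawn here, read from left to right, is a 1,3-dipolar cycloaddition of a nitrile oxide to an imine.

Nothing breaks outright here, and no atom is lost: every atom of both molecules ends up in the one product. What gives way is multiple bonding. C4-N1 is a triple bond in the nitrile oxide and a double bond in the product, and N2-C7, the double bond of the imine, drops to a single bond.

Now the partners. The nitrile oxide `C=C[C:4]#[N+:1][O-:5]` has C4, N1 and O5 in a row. N1 carries the formal positive charge, O5 the formal negative charge, and C4 carries a vinyl group, whose carbon-carbon double bond is drawn unchanged on both sides. In the imine `C[C:7](C)=[N:2]CC#N`, C7 bears two methyl groups and no hydrogen. N2 bears a methylene group that carries a cyano group, and that cyano group is also drawn unchanged on both sides. The pairing as drawn puts the oxygen end of the nitrile oxide on the imine carbon and the imine nitrogen on the nitrile carbon.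

What is new in the product is a five-membered ring of C4, N1, O5, C7 and N2, with the formal charges gone. C4 now holds the vinyl group, N1 by its double bond and N2 by a single bond. C7 holds its two methyl groups, O5 and N2. N2 holds C4, C7 and the methylene group, with no double bond left on it.

Electronic energies in the gas phase, barriers from the separated molecules; both levels on geometries from B3LYP-D3(BJ)/def2-SVP. Between B3LYP-D3(BJ)/def2-SVP and ωB97M-V/def2-TZVP this step's barrier moves by +5.5 kcal/mol: from 4.2 kcal/mol to 9.7 kcal/mol. Over 50 steps of the class, computed alike, that change has a median of +4.3 kcal/mol; its middle eight tenths run from +3.3 kcal/mol to +5.4 kcal/mol: this step lies over the upper end of that span. What to allow for on a next step of this class computed alike: 1.1 kcal/mol around the barrier at B3LYP-D3(BJ)/def2-SVP with the class's median added, as in eight of ten or more of these steps. For this step the sum did not come within the allowance: 8.5 kcal/mol, 1.2 kcal/mol from its barrier at ωB97M-V/def2-TZVP; taken as it is, the barrier at B3LYP-D3(BJ)/def2-SVP misses that at ωB97M-V/def2-TZVP by 5.5 kcal/mol; this step is one of the 50 steps counted.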